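Let us put the two rings on the board, `O=C[C:5]1=[CH:6][C@H:2](c2ccccc2)[N:1]=[N:9][CH2:8]1` for the formyl member and `Br[C:5]1=[CH:6][C@@H:2](c2ccccc2)[N:1]=[N:9][CH2:8]1` for the bromo member. Each is a six-membered ring with N1 and N9 joined by a double bond, a phenyl group on C2 and a methylene carbon at C8. The one change is the group on C5, a ring carbon that carries the double bond to C6 and stands right next to C8. For the formyl member we write the whole step as `O=C[C:5]1=[CH:6][C@H:2](c2ccccc2)[N:1]=[N:9][CH2:8]1>>O=C[C:5](/[CH:6]=[CH:2]\c1ccccc1)=[CH2:8].[N:1]#[N:9]`. Two bonds break, C2-N1 and C8-N9, and N1 and N9 leave as dinitrogen. C5-C8 rises to a double bond, C2-C6 rises to a double bond, N1-N9 rises to a triple bond, and C6-C5 drops to a single bond. C5 itself keeps all its neighbours.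

What can we anticipate from the drawing alone? We have a blind forecast to hand, made from the structures. The forecaster reasoned that the carbon framework would become electron-rich as dinitrogen left. A group on C5 that could take up that density through conjugation should bring the transition state down. The forecaster judged formyl a strong conjugating acceptor and mistook bromine for a weak one, though bromine withdraws by induction and is a weak donor by conjugation. It expected the formyl member to reach its transition state at the smaller energy cost. The forecaster expected only an incremental gain for a formyl group already conjugated with the reactant double bond.

Barriers are counted from the reactant at its lowest located minimum; unless something else is named they are given in electronic energy, in the gas phase, at ωB97M-V/def2-TZVP//B3LYP-D3(BJ)/def2-SVP. The blind forecast that the formyl member would have the lower barrier holds: the barrier in electronic energy above the reactant at its lowest located minimum at ωB97M-V/def2-TZVP//B3LYP-D3(BJ)/def2-SVP in the gas phase for the formyl member, 12.2 kcal/mol, is lower than that for the bromo member, 13.6 kcal/mol. For the size of the gap, the blind forecast of 2.0 kcal/mol for the gap by which the formyl member would lie below the other, both barriers taken in electronic energy above the reactant at its lowest located minimum at ωB97M-V/def2-TZVP//B3LYP-D3(BJ)/def2-SVP in the gas phase, came out 0.6 kcal/mol too large, which counts as a hit. Going from formyl to bromo, the barrier in electronic energy above the reactant at its lowest located minimum at ωB97M-V/def2-TZVP//B3LYP-D3(BJ)/def2-SVP in the gas phase of the bromo member lies 1.4 kcal/mol above that of the formyl member.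

Now we look at the two transition states. The group on C5 stands next to C8. The bond to ask about next is C8-N9. C8-N9 at the transition state of the bromo member, 1.72 Å, is longer than that bond at the transition state of the formyl member, 1.64 Å. Now the bond at C2: C2-N1 at the transition state of the formyl member, 1.99 Å, is longer than that bond at the transition state of the bromo member, 1.95 Å. We take each member on its own as well: C8-N9 at the transition state of the formyl member, 1.64 Å, is shorter than C2-N1, 1.99 Å, and C8-N9 at the transition state of the bromo member, 1.72 Å, is shorter than C2-N1, 1.95 Å.

We turn from lengths to bonding: by bond order is meant the Wiberg bond order in the IAO basis, at B3LYP-D3(BJ)/def2-SVP. How far have the two breaking bonds come? The mean share of their change in bond order that the two breaking bonds have made at the transition state of the formyl member, 34%, and that at the transition state of the bromo member, 38%, are about the same. The transition state is early in both members. How evenly do the two bonds change? The synchronicity at the transition state of the formyl member, 0.66, is smaller than that at the transition state of the bromo member, 0.81.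

Where does the step end? The reaction energy in electronic energy between the separate, relaxed molecules of the two sides at ωB97M-V/def2-TZVP//B3LYP-D3(BJ)/def2-SVP in the gas phase for the formyl member, -35.9 kcal/mol, and that for the bromo member, -36.3 kcal/mol, are about the same.

Does the C8-N9 distance go along with the barrier here?

In this pair the lower barrier in electronic energy above the reactant at its lowest located minimum at ωB97M-V/def2-TZVP//B3LYP-D3(BJ)/def2-SVP in the gas phase goes with the shorter C8-N9 distance at the transition state.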